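The case is a formal shift of a hydroxyl group along an allylic chain, and the drawn structures already fix what has to happen. In the reactant `O1O[C:9]1([OH:4])[CH:6]=[CH2:2]`, C9 is a member of a three-membered ring whose other two members are oxygen atoms joined to each other. The same carbon carries the hydroxyl oxygen O4 and the vinyl group, in which C6 is bonded to C9 and doubly bonded to the terminal methylene carbon C2. In the product `O1O[C:9]1=[CH:6][CH2:2][OH:4]`, the ring of C9 and its two oxygen atoms is still there as drawn, but O4 now sits on C2, and the double bond lies between C9 and C6, outside the ring.

Four bonds are involved. C2-O4 forms. C9-O4 breaks. C2-C6 drops to a single bond, and C9-C6 rises to a double bond. The atoms O4, C9, C6 and C2 are the ones that react, and at the transition state they make up a ring of four atoms. The hydrogen on O4 stays with its oxygen, and the bond between the two ring oxygens is drawn alike on both sides.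

Several things remain open after this reading. How high is the barrier for moving O4 across the three-carbon unit? Where on the path does the transition state lie? Does the change of the bonds run in a single sweep or in separate phases? How do the two bonds to O4 stand at given points of the path?

Two conventions are needed for what comes next. For the energies, barriers are counted from the minimum at the reactant end of the path; unless something else is named they are given in electronic energy, in the gas phase, at B3LYP-D3(BJ)/def2-SVP. For the bonds, bond orders are Wiberg bond orders in the IAO basis.

The place to begin is near the reactant end, with attention on the distance from O4 to the methylene carbon and on the bond that still holds O4 to C9. In the calculation, 5% into the stretch of the path in which the bonds change, the electronic energy at B3LYP-D3(BJ)/def2-SVP in the gas phase stands at 37.7 kcal/mol above the minimum at the reactant end of the path; C2-O4 is 2.21 Å long (bond order 0.05), C9-O4 is 1.44 Å long (0.97).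

On the course of the change as a whole, along the path the bonds change in one stage. Each of the two bonds to O4 has a computed midpoint of its own: C2-O4 reaches half of its change at 49% of the stretch of the path in which the bonds change, and C9-O4 reaches half of its change at 52% of that stretch.

The next matter is the position of the energy maximum. Here the transition state comes at 53% of that stretch, and judged by how far the bond changes have come, the transition state is central. The top of the path gives a barrier in electronic energy above the minimum at the reactant end of the path at B3LYP-D3(BJ)/def2-SVP in the gas phase that comes to 85.9 kcal/mol. A single-point evaluation on the same geometries yields a barrier in electronic energy above the minimum at the reactant end of the path at ωB97M-V/def2-TZVP//B3LYP-D3(BJ)/def2-SVP in the gas phase that comes to 86.1 kcal/mol.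

What remains is the product side of the maximum, where the same two distances and bond orders around O4 are again the quantities to inspect, along with the energy that the system still holds there. On that side, 76% into the stretch of the path in which the bonds change, the electronic energy at B3LYP-D3(BJ)/def2-SVP in the gas phase stands at 73.4 kcal/mol above the minimum at the reactant end of the path; C2-O4 is 1.60 Å long (bond order 0.84), C9-O4 is 1.96 Å long (0.22).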